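A: Start with the bonds. In `C(CC[CH:7]=[CH2:6])C/[CH:9]=[CH:8]/[CH:2]=[CH2:5]` two new bonds have to be made: C5-C6 forms, and C9-C7 forms. Within the diene part, C5-C2 drops to a single bond, C8-C9 drops to a single bond, and C2-C8 rises to a double bond. In the alkene part, C6-C7 drops to a single bond.

B: And C7 and C9 are already linked by the chain of four methylene groups, so two six-membered rings close in the same step?

A: Yes. One ring holds the six labelled carbons, the other holds C7, C9 and the four methylene carbons. The product is `C1CC[C@H:7]2[C@H:9](C1)[CH:8]=[CH:2][CH2:5][CH2:6]2`, with C7 and C9 as the ring-fusion carbons. The shape of the transition state is trans.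

B: Where do the geometries come from?

A: The saddle point and the minima on both sides were optimised at B3LYP-D3(BJ)/def2-SVP. The other levels are single points on those geometries.

B: Then state the convention before any energy.

A: For this conversation, what follows is electronic energy at B3LYP-D3(BJ)/def2-SVP in the gas phase wherever nothing else is named, with each barrier counted from the reactant at its lowest located minimum.

B: How does the barrier move when the level changes, basis set kept?

A: The calculation gives a clear direction: in electronic energy in the gas phase, the change from B3LYP-D3(BJ)/def2-SVP to M06-2X/def2-SVP//B3LYP-D3(BJ)/def2-SVP raises the barrier, counted from the reactant at its lowest located minimum, by 2.4 kcal/mol.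

B: And with the other basis set on top of that change?

A: Again counted from the geometry's own level, in electronic energy in the gas phase, the change from B3LYP-D3(BJ)/def2-SVP to M06-2X/def2-TZVP//B3LYP-D3(BJ)/def2-SVP raises the barrier, counted from the reactant at its lowest located minimum, by 5.0 kcal/mol.

B: Which three barriers stand behind those shifts, in the same order of levels?

A: According to the calculation, on the geometries optimised at B3LYP-D3(BJ)/def2-SVP, the saddle point's and those of the minima on both sides, the barrier in electronic energy above the reactant at its lowest located minimum in the gas phase comes to 20.8 kcal/mol at B3LYP-D3(BJ)/def2-SVP, 23.2 kcal/mol at M06-2X/def2-SVP and 25.8 kcal/mol at M06-2X/def2-TZVP.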